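I start with what the forecaster could see. It had the two drawn molecules, the list of changing bonds, the level, the medium and the question. It had no number from the calculation. I put myself in the same seat and read the structures.

Partner A is `[CH2:1]=[N+:6]([O-:9])CC(=O)OC`, which bears C1, N6 and O9, and partner B is `C/[CH:5]=[CH:8]/C=O`, which bears C5 and C8. Partner A has a methylene carbon, C1, doubly bonded to a positively charged nitrogen, N6. N6 also carries the negatively charged oxygen O9 and a methylene group that leads to a methyl ester. Partner B has a carbon-carbon double bond between C5 and C8. C5 bears a methyl group. C8 bears the aldehyde group. The product is `COC(=O)C[N:6]1[CH2:1][C@@H:8](C=O)[C@H:5](C)[O:9]1`. It contains a five-membered ring made of one nitrogen, one oxygen and three carbons. Two bonds form: C1-C8 closes on the carbon side and O9-C5 closes on the oxygen side. C1-N6 drops to a single bond. C8-C5 drops to a single bond. At the saddle point the reacting atoms form a ring of five atoms, in the endo shape, with the aldehyde carbonyl group s-trans to the C8-C5 double bond.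

Now the reasoning of the forecaster. The forecaster thought that the aldehyde leaves C5 poor in electrons and C8 richer. It reasoned that O9 is the nucleophilic end of partner A, and it thought that C1 is somewhat electrophilic. The forecaster pictured O9 pushing toward C5 while it pictured C1 pulling toward C8. It expected these two tendencies to balance, so that both new bonds would be similarly long at the saddle point. The carbon-carbon contact should be the slightly shorter one, because the forecaster mistakenly assumed that a carbon-oxygen bond starts to form from a longer distance, though such a bond is normally shorter than a carbon-carbon bond at the same stage of forming. The methyl group on C5 was expected to slow the approach of O9 a little. For the energy, the forecaster reasoned that the aldehyde would help against a plain alkene, but it thought that this endo shape, with the aldehyde s-trans, would profit little from the carbonyl group. It expected an exothermic step with a moderate barrier and a saddle point in the middle of the path.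

I go to the geometry. On the carbon side the optimised saddle point has C1-C8 at 2.24 Å at the transition state. The forecast of 2.18 Å for C1-C8 is 0.06 Å shorter than the calculated value and counts as a hit. I move to the oxygen side, where the same structure has O9-C5 at 1.95 Å. As to this second distance, the forecast of 2.26 Å for O9-C5 is 0.31 Å longer than the calculated value. The guess that the carbon-carbon contact would be the shorter one does not hold.

How far along are the bonds? I need a convention before I answer: by bond order is meant the Wiberg bond order in the IAO basis, by charge the IAO charge, at B3LYP-D3(BJ)/def2-SVP. For the carbon-carbon contact, C1-C8 has made 35% of its change in bond order at the transition state. For the oxygen contact, O9-C5 has made 45% of its change in bond order. Averaged, the two forming bonds have made 40% of their change in bond order on average. On the place of the saddle point along the path: the blind forecast that the transition state would be central holds: the saddle point is central.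

The energy remains. I fix the convention: the level is M06-2X/def2-TZVP//B3LYP-D3(BJ)/def2-SVP in the gas phase and the energies are given in enthalpy, unless something else is named; a barrier is counted from the separated molecules. How exothermic is the ring closure? The computed answer is a reaction energy in enthalpy between the separate, relaxed molecules of the two sides at M06-2X/def2-TZVP//B3LYP-D3(BJ)/def2-SVP in the gas phase that comes to -29.4 kcal/mol. How high is the climb? It comes out as a barrier in enthalpy above the separated molecules at M06-2X/def2-TZVP//B3LYP-D3(BJ)/def2-SVP in the gas phase that comes to 9.1 kcal/mol. The blind forecast of 13.5 kcal/mol for the barrier in enthalpy above the separated molecules at M06-2X/def2-TZVP//B3LYP-D3(BJ)/def2-SVP in the gas phase lies 4.4 kcal/mol over the calculated value.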